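In `N#Cc1cccc([C:2]#[CH:3])c1.C[S:9][OH:5]>>C[S@:9]([C:2](c1cccc(C#N)c1)=[CH2:3])=[O:5]` two bonds have to form, C3-H5 and C2-S9, and one has to break, O5-H5. C2 is the alkyne carbon that carries the aromatic ring with its cyano group, and C3 is the alkyne carbon at the end of the chain. S9 holds a methyl group and O5, and O5 holds H5. In the product the former H5 stands on C3, S9 stands on C2, and O5 stays on S9, now drawn with a double bond. C3-C2 goes from a triple bond to a double bond as drawn. As drawn, from left to right, this step is a syn addition of a sulfenic acid to an alkyne over five centres, giving the vinyl sulfoxide.

As someone who makes molecules, I want one number for what this step costs. How high is the barrier? And how far does that number move when the kind of energy, the level of theory or the solvent changes?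

Energies are given in electronic energy at ωB97M-V/def2-TZVP//B3LYP-D3(BJ)/def2-SVP in the gas phase and a barrier is counted from the separated molecules, unless something else is named. This step has a barrier of 12.3 kcal/mol in electronic energy above the separated molecules at ωB97M-V/def2-TZVP//B3LYP-D3(BJ)/def2-SVP in the gas phase. That is the bare electronic figure, and the same saddle point carries other numbers too, one for each kind of energy. Zero-point energy is the vibrational energy that a molecule keeps even at absolute zero. With that term in the count, the step shows a barrier of 10.6 kcal/mol in electronic energy with zero-point energy above the separated molecules at ωB97M-V/def2-TZVP//B3LYP-D3(BJ)/def2-SVP in the gas phase. Enthalpy comes next, with a barrier of 10.1 kcal/mol in enthalpy above the separated molecules at ωB97M-V/def2-TZVP//B3LYP-D3(BJ)/def2-SVP in the gas phase. Free energy is what I plan with, and its harmonic form gives a barrier of 22.5 kcal/mol in free energy (harmonic, 1 atm) above the separated molecules at ωB97M-V/def2-TZVP//B3LYP-D3(BJ)/def2-SVP in the gas phase. Another treatment of the low modes gives a barrier of 23.6 kcal/mol in free energy (low modes after Grimme, 1 atm) above the separated molecules at ωB97M-V/def2-TZVP//B3LYP-D3(BJ)/def2-SVP in the gas phase. A change of standard state then brings two figures, a barrier of 20.6 kcal/mol in free energy (harmonic, 1 M) above the separated molecules at ωB97M-V/def2-TZVP//B3LYP-D3(BJ)/def2-SVP in the gas phase and a barrier of 21.7 kcal/mol in free energy (low modes after Grimme, 1 M) above the separated molecules at ωB97M-V/def2-TZVP//B3LYP-D3(BJ)/def2-SVP in the gas phase.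

Now hold the geometries still and change the method alone. With the saddle point and the minima on both sides kept as optimised at B3LYP-D3(BJ)/def2-SVP, the barrier in electronic energy above the separated molecules in the gas phase comes to 6.2 kcal/mol at B3LYP-D3(BJ)/def2-SVP, 13.7 kcal/mol at B3LYP/6-31G(d), 4.5 kcal/mol at PBE0-D3(BJ)/def2-TZVP, 12.6 kcal/mol at ωB97X-D/def2-TZVP and 12.3 kcal/mol at ωB97M-V/def2-TZVP. Set against the geometry's own level, going from B3LYP-D3(BJ)/def2-SVP to B3LYP/6-31G(d)//B3LYP-D3(BJ)/def2-SVP, in electronic energy in the gas phase, raises the barrier, counted from the separated molecules, by 7.5 kcal/mol. On the same comparison, going from B3LYP-D3(BJ)/def2-SVP to ωB97X-D/def2-TZVP//B3LYP-D3(BJ)/def2-SVP, in electronic energy in the gas phase, raises the barrier, counted from the separated molecules, by 6.4 kcal/mol, and going from B3LYP-D3(BJ)/def2-SVP to PBE0-D3(BJ)/def2-TZVP//B3LYP-D3(BJ)/def2-SVP, in electronic energy in the gas phase, lowers the barrier, counted from the separated molecules, by 1.7 kcal/mol.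

Solvent comes last, with two continuum models for each of two solvents. For the first solvent, the barrier, counted from the separated molecules, rises by 1.7 kcal/mol on the way from the gas phase into a conductor-like polarizable continuum model of toluene, at B3LYP-D3(BJ)/def2-SVP, in electronic energy, and the barrier, counted from the separated molecules, rises by 1.8 kcal/mol on the way from the gas phase into the SMD (solvation model based on density) continuum model of toluene, at B3LYP-D3(BJ)/def2-SVP, in electronic energy. For the second, the barrier, counted from the separated molecules, rises by 3.0 kcal/mol on the way from the gas phase into a conductor-like polarizable continuum model of acetonitrile, at B3LYP-D3(BJ)/def2-SVP, in electronic energy, and the barrier, counted from the separated molecules, rises by 3.0 kcal/mol on the way from the gas phase into the SMD (solvation model based on density) continuum model of acetonitrile, at B3LYP-D3(BJ)/def2-SVP, in electronic energy.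

Where does the step lead? The path ends at the vinyl sulfoxide `C=C(c1cccc(C#N)c1)[S@@](C)=O`. The step has a -17.8 kcal/mol reaction energy in electronic energy between the minima at the two ends of the path at B3LYP-D3(BJ)/def2-SVP in the gas phase. The same step shows a -24.9 kcal/mol reaction energy in electronic energy between the minima at the two ends of the path at ωB97M-V/def2-TZVP//B3LYP-D3(BJ)/def2-SVP in the gas phase.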